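`c1ccc(/[CH:1]=[CH:3]/[CH2:7][O:9][C:8]#[N:2])nc1`

A pyridine ring sits on C1 of the reactant, attached through the ring carbon next to the ring nitrogen, and a cyanate group sits on C7 through its oxygen, O9. The step as drawn is `c1ccc(/[CH:1]=[CH:3]/[CH2:7][O:9][C:8]#[N:2])nc1>>c1ccc([C@H:1]([N:2]=[C:8]=[O:9])[CH:3]=[CH2:7])nc1`.

The step drawn here, read from left to right, is a [3,3]-sigmatropic rearrangement of an allylic cyanate or thiocyanate to an isocyanate or isothiocyanate.

The reactant, `[N:2]#[C:8][O:9][CH2:7]/[CH:3]=[CH:1]/c1ccccn1`, contains an allylic chain of three carbons: C1, C3 and C7. C1 and C3 share a double bond, drawn trans, and each of them bears one hydrogen. C7 is a methylene carbon bonded to C3 and to O9. In the cyanate group, O9 is single-bonded to C8, and C8 is triple-bonded to the terminal nitrogen, N2. The six atoms C1, C3, C7, O9, C8 and N2 thus form an open sequence in the reactant, with C1 and N2 as its two ends. No bond of the pyridine ring stands among those that change.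

N2-C1 forms, and O9-C7 breaks. At the saddle point the six reacting atoms form a ring. C3-C1 drops to a single bond, and C7-C3 rises to a double bond. C8-O9 also rises to a double bond, while N2-C8 goes from the triple bond of the reactant to a double bond.

New in the product, `[CH2:7]=[CH:3][C@@H:1]([N:2]=[C:8]=[O:9])c1ccccn1`, are an isocyanate group, attached through N2, and a terminal vinyl group made up of C3 and C7. C1 now bears the pyridine ring, N2, C3 and one hydrogen, and it is a stereocentre, drawn with a single configuration. C7 is now a methylene end, and O9 is a terminal oxygen bonded to C8 alone.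

Counted from the reactant at its lowest located minimum: electronic energies, gas phase, geometries from B3LYP-D3(BJ)/def2-SVP throughout.

-2.2 kcal/mol: by so much this step's barrier moves from B3LYP-D3(BJ)/def2-SVP, 13.3 kcal/mol, to B3LYP-D3(BJ)/def2-TZVP, 11.1 kcal/mol.

Eight of ten of the 165 steps of its class computed alike show a move between -2.6 kcal/mol and -0.8 kcal/mol, with a median of -2.1 kcal/mol: this step lies inside that span.

The barrier at B3LYP-D3(BJ)/def2-SVP with the class's median added came within 1.3 kcal/mol of the barrier at B3LYP-D3(BJ)/def2-TZVP in eight of ten or more of these steps: allow for as much on a next step of the class.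

This step's own sum, 11.2 kcal/mol, misses its barrier at B3LYP-D3(BJ)/def2-TZVP by 0.1 kcal/mol: within the allowance; without the median added the miss is 2.2 kcal/mol; this step is one of the 165 steps counted.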